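`C[C:5](=O)[C@@:3]1(C)[CH:4]=[CH:6][C:8](c2ccccn2)=[CH:7]1>>C[C:5](=O)[C@H:7]1[C:3](C)=[CH:4][CH:6]=[C:8]1c1ccccn1`

`C[C:5](=O)[C@:3]1(C)[CH:4]=[CH:6][C:8](C)=[CH:7]1>>C[C:5](=O)[CH:7]1[C:3](C)=[CH:4][CH:6]=[C:8]1C`

One class holds both reactions shown: taken from left to right as drawn, either one is a [1,5]-sigmatropic shift of an acyl group around a cyclopentadiene ring.

The one change between the two structures stands on C8: a 2-pyridyl group, bonded through the ring carbon next to its nitrogen, in the 2-pyridyl member, and a methyl group in the methyl member. The left-hand side of each reaction is a cyclopentadiene whose ring carbon C3 bears a methyl group and an acetyl group with its carbonyl carbon C5, and whose ring double bonds are C4-C6 and C7-C8. The right-hand side is an isomeric cyclopentadiene with the acetyl group on C7, which also bears a hydrogen. In both members, the C5-C7 bond is new on the right-hand side and the C5-C3 bond is gone. C3-C4 rises to a double bond, C8-C6 rises to a double bond, C7-C8 drops to a single bond and C6-C4 drops to a single bond. C8, the atom bearing the changed group, is itself an end of C7-C8 and C8-C6, two of the ring bonds that change. On each side it stands next to C7, one end of the new bond. C3, the ring end of the bond that is gone, lies further off, beyond C7.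

The four reaction energies are electronic energies, computed for the gas phase; the four numbers rest on the structures optimised at B3LYP-D3(BJ)/def2-SVP; two reaction energies within 1.0 kcal/mol of each other are too close to call; otherwise the more negative one is named as the lower; a reaction energy is, for both members, the difference between the reactant and the product, each at its lowest located minimum, left-hand side subtracted from right-hand side.

At B3LYP-D3(BJ)/def2-SVP the 2-pyridyl member shows a reaction energy of -6.7 kcal/mol, the methyl member one of -3.0 kcal/mol; the difference comes to 3.7 kcal/mol, and the lower value belongs to the 2-pyridyl member.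

At B3LYP-D3(BJ)/def2-TZVP, -6.2 kcal/mol is computed as the reaction energy of the 2-pyridyl member, -3.0 kcal/mol as that of the methyl member; the two differ by 3.2 kcal/mol, with the 2-pyridyl member the lower.

The methyl member's reaction energy less the 2-pyridyl member's equals the energy of an exchange on paper, in which the methyl member's reaction runs forwards and the 2-pyridyl member's backwards.

The shifts from B3LYP-D3(BJ)/def2-SVP to B3LYP-D3(BJ)/def2-TZVP are +0.5 kcal/mol (the 2-pyridyl member) and 0.0 kcal/mol (the methyl member): the difference goes from +3.7 kcal/mol to +3.2 kcal/mol, a change of 0.5 kcal/mol.

Within the class (155 counted pairs from 129 reactions), the median shift of a reaction energy is 0.5 kcal/mol in size, the median change of a difference 0.2 kcal/mol; eight in ten differences change by 0.5 kcal/mol or less; ranking is possible at B3LYP-D3(BJ)/def2-SVP for 78 pairs: at B3LYP-D3(BJ)/def2-TZVP the ranking comes out the same in 73, opposite in none, too close to call in 5; this pair was itself counted.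

Looking ahead to the next pair of this class, the difference at B3LYP-D3(BJ)/def2-SVP serves as the estimate at B3LYP-D3(BJ)/def2-TZVP, to within 0.5 kcal/mol eight times out of ten; the lower member stays the lower in 73 of 78 pairs that can be ranked; the 0.2 kcal/mol of a difference compares with 0.5 kcal/mol for a reaction energy on its own: at least double; whether either level is right in itself, these counts do not say.

This pair's own difference changes by 0.5 kcal/mol between the two settings, within the rule's 0.5 kcal/mol; the 2-pyridyl member stays the lower member, at B3LYP-D3(BJ)/def2-SVP and at B3LYP-D3(BJ)/def2-TZVP.

How often such an estimate holds was counted on some computed cases of the class; for further cases it may hold less often.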